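Question: how high is the barrier for oxygen transfer in `CN(C)C(=O)[CH:7]=[CH2:6].C[C:1](=[O:10])[O:2][OH:3]>>CN(C)C(=O)[C@H:7]1[CH2:6][O:3]1.C[C:1]([OH:10])=[O:2]`, how long are the two new carbon-oxygen bonds at the saddle point, and where along the path does that saddle point lie?

On seeing the structures, the forecaster pictured a transfer of the terminal peroxide oxygen to both alkene carbons at once. The forecaster reasoned that the proton of the hydroxyl group would move to the carbonyl oxygen of the peracid while the peroxide bond stretched, so that a neutral acid would leave. The forecaster argued that the dimethylamide group on C7 would pull electron density out of the double bond. Since the peracid oxygen was thought to act as the electrophile, the transfer was expected to be harder than for a plain alkene. The forecaster thought that donation from the amide nitrogen into its carbonyl group would soften this effect, but it reasoned that the net result would still be a raised barrier. The two new bonds were expected to be unequal. The forecaster assumed that the terminal carbon C6 would be the more open one and would carry the larger share of the occupied orbital that attacks the oxygen. It reasoned that C7 would resist taking on positive character, so O3 should sit closer to C6 than to C7, but this inference is mistaken, since an electrophile that bonds first to C6 leaves the positive character on C7. The forecaster judged that the peroxide bond would already be stretched while the new bonds were still long, and it concluded that the saddle point would lie between the two ends of the path.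

Now the structures themselves. To fix the names, partner A is `[CH2:6]=[CH:7]C(=O)N(C)C`, which bears C6 and C7, and partner B is `C[C:1](=[O:10])[O:2][OH:3]`, which bears C1, O2, O3, H3 and O10. As drawn, C6-O3 forms and C7-O3 forms, which closes the three-membered ring of the product `CN(C)C(=O)[C@H:7]1[CH2:6][O:3]1`. On the side of the peracid, O3-O2 breaks and O3-H3 breaks, while H3-O10 forms and gives `CC(=O)O`. The saddle point that was located has the amide carbonyl group s-cis to the reacting C6-C7 double bond.

The geometry comes next, beginning with the terminal carbon. The optimised saddle point has C6-O3 at 1.99 Å at the transition state, against C6-O3 at 1.44 Å at the product end of the path. On this distance, the blind forecast of 2.02 Å for C6-O3 at the transition state came out 0.03 Å too long, which counts as a hit. The other new bond goes to the carbon that bears the dimethylamide group, and the calculation finds C7-O3 at 2.10 Å, against C7-O3 at 1.45 Å at the product end of the path. The blind forecast of 2.30 Å for C7-O3 at the transition state came out 0.20 Å too long. The peroxide bond starts with O3-O2 at 1.43 Å at the reactant end of the path and stands with O3-O2 at 1.85 Å at the transition state. For the proton, O3-H3 at the transition state, 1.02 Å, is shorter than H3-O10, 1.57 Å.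

The next thing to ask is the height of the saddle point. For what comes now, energies are given in electronic energy with zero-point energy at ωB97M-V/def2-TZVP//B3LYP-D3(BJ)/def2-SVP in the gas phase, unless something else is named, and a barrier is counted from the separated molecules. The climb from the two partners comes out as a barrier in electronic energy with zero-point energy above the separated molecules at ωB97M-V/def2-TZVP//B3LYP-D3(BJ)/def2-SVP in the gas phase that comes to 24.8 kcal/mol. As to that height, the blind forecast of 22.0 kcal/mol for the barrier in electronic energy with zero-point energy above the separated molecules at ωB97M-V/def2-TZVP//B3LYP-D3(BJ)/def2-SVP in the gas phase came out 2.8 kcal/mol too low. The step as a whole has a reaction energy in electronic energy with zero-point energy between the separate, relaxed molecules of the two sides at ωB97M-V/def2-TZVP//B3LYP-D3(BJ)/def2-SVP in the gas phase that comes to -46.4 kcal/mol.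

What remains is how far each bond has come at the saddle point. Here charges are IAO charges and bond orders are Wiberg bond orders in the IAO basis, at B3LYP-D3(BJ)/def2-SVP. For the two new bonds to carbon, C6-O3 has covered 39% of the way to its product bond order at the transition state, and C7-O3 has covered 32% of the way to its product bond order. For the peroxide bond, O3-O2 has covered 48% of the way to its product bond order. The proton transfer is described by two bonds: H3-O10 has covered 18% of the way to its product bond order, and O3-H3 has covered 14% of the way to its product bond order. On the sequence, along the path O3-H3 lags behind O3-O2, and along the path H3-O10 and O3-H3 change together. Along the path the bonds change in one stage. Over all five bonds, on average the several forming and breaking bonds stand at 30% of their change in bond order at the transition state, and the computed structure has a synchronicity of 0.77 at the transition state. Regarding the place of the saddle point on the path, the blind forecast that the transition state would be central does not hold: the saddle point is early.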